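`CCc1ccc(-[c:6]2[n:7][s:3][c:9](=O)[o:8]2)o1`

The group on C6 is a furan ring, joined through a carbon next to the furan oxygen; the other carbon next to that oxygen bears an ethyl group. C6 also has N7 and O8 as neighbours in a five-membered ring that S3 and C9 complete. C9 stands between S3 and O8 and carries a carbonyl oxygen outside the ring, while N7 links C6 to S3. The change as drawn is `CCc1ccc(-[c:6]2[n:7][s:3][c:9](=O)[o:8]2)o1>>CCc1ccc([C:6]#[N+:7][S-:3])o1.O=[C:9]=[O:8]`. As drawn, from left to right, this step is a loss of carbon dioxide from a 1,3,4-oxathiazol-2-one to a nitrile sulfide. Two bonds break, C6-O8 and S3-C9, and both belong to the five-membered ring, so the ring opens and the step gives two molecules. One of them holds C9, O8 and the carbonyl oxygen as carbon dioxide, with C9-O8 drawn as a double bond. The other keeps the furan ring and the ethyl group, with C6-N7 drawn as a triple bond, a formal positive charge on N7 and a formal negative charge on S3, which now has N7 as its only neighbour.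

What stays open concerns the timing of the two breaking bonds and the height of the path. Two conventions apply from here on. Unless something else is named, an energy here is an electronic energy at B3LYP-D3(BJ)/def2-SVP in the gas phase, and a barrier is counted from the minimum at the reactant end of the path. Further, by bond order is meant the Wiberg bond order in the IAO basis.

Do C6-O8 and S3-C9 change together, or one after the other? Along the path C6-O8 changes before S3-C9. In numbers, C6-O8 reaches half of its change at 33% of the stretch of the path in which the bonds change, and S3-C9 reaches half of its change at 49% of that stretch. The path runs in one stage. Where along this stretch does the transition state lie? The transition state lies at 48% of the stretch of the path in which the bonds change. At O8 and S3, the state of the ring can be read from C6-O8 and S3-C9: 48% into the stretch of the path in which the bonds change, the electronic energy at B3LYP-D3(BJ)/def2-SVP in the gas phase stands at 34.7 kcal/mol above the minimum at the reactant end of the path; C6-O8 is 2.04 Å long (bond order 0.28), S3-C9 is 2.19 Å long (0.53). Which of the two breaking bonds has come further at this saddle point? C6-O8 is further along than S3-C9 at the transition state. And how far has the step as a whole come at the transition state? Judged by how far the bond changes have come at the transition state, 61% on average (under 40% early, over 60% late), the transition state is late; the per cent of the stretch says where it lies on the way, which is another measure.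

In the calculation, the height of this saddle point gives the step a barrier of 34.7 kcal/mol in electronic energy above the minimum at the reactant end of the path at B3LYP-D3(BJ)/def2-SVP in the gas phase. Beside it stands a barrier of 42.5 kcal/mol in electronic energy above the minimum at the reactant end of the path at ωB97M-V/def2-TZVP//B3LYP-D3(BJ)/def2-SVP in the gas phase.

Beyond the saddle point, O8 and S3 remain the atoms to watch, through C6-O8 and S3-C9: 97% into the stretch of the path in which the bonds change, the electronic energy at B3LYP-D3(BJ)/def2-SVP in the gas phase stands at 19.8 kcal/mol above the minimum at the reactant end of the path; C6-O8 is 2.47 Å long (bond order 0.02), S3-C9 is 2.67 Å long (0.11). The point at 97% of that stretch is not the path's end: its energy stands 12.1 kcal/mol above the minimum at the product end of the path. The step as drawn comes with a 7.7 kcal/mol reaction energy in electronic energy between the minima at the two ends of the path at B3LYP-D3(BJ)/def2-SVP in the gas phase. B3LYP-D3(BJ)/def2-SVP puts this step's reaction energy too low: on the same geometries ωB97M-V/def2-TZVP gives +17.5 kcal/mol.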